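What can I read from the structures of this step, and what margin do I keep on a further step of its class?

Start with the drawing and the groups at its reacting atoms: `[CH2:6]=[O+:3][O-:1].CO/[CH:9]=[CH:8]\C>>CO[C@H:9]1[CH2:6][O:3][O:1][C@H:8]1C`.

As drawn, from left to right, this step is a 1,3-dipolar cycloaddition of a carbonyl oxide to an alkene.

On the left, the carbonyl oxide is a chain of three atoms. C6 is a methylene end, carrying two hydrogens and a double bond to O3; O3 in the middle has a formal positive charge; O1 at the other end has a formal negative charge. The other molecule is an alkene with one hydrogen on each of its carbons, C9 and C8. C9 also bears the methoxy group, and C8 bears the methyl group. On the right stands one molecule, a five-membered ring of three carbons and two neighbouring oxygens, with no formal charges. Between the two sides, C6-C9 forms and O1-C8 forms. C6-O3 drops to a single bond, and C9-C8 drops to a single bond. C9 and C8 are stereocentres in the product.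

A reaction energy is the difference between the separate, relaxed molecules of the two sides; one set of geometries, optimised at B3LYP-D3(BJ)/def2-SVP, serves both levels; the energies are electronic, in the gas phase.

From B3LYP-D3(BJ)/def2-SVP to ωB97M-V/def2-TZVP this step's reaction energy goes from -65.8 kcal/mol to -70.2 kcal/mol: a shift of -4.4 kcal/mol.

For this class (241 counted steps), the median shift is -4.2 kcal/mol and eight of ten fall between -5.1 kcal/mol and -3.0 kcal/mol; among those counted, this step lies inside that span.

As to a further step of the class, the reaction energy at ωB97M-V/def2-TZVP is estimated as the one at B3LYP-D3(BJ)/def2-SVP less 4.2 kcal/mol, with a margin of 1.2 kcal/mol, as far as that span reaches from the median; that margin is on the change of level alone.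

On this step: -65.8 kcal/mol less 4.2 kcal/mol gives -70.0 kcal/mol, where ωB97M-V/def2-TZVP gives -70.2 kcal/mol, a gap of 0.2 kcal/mol, inside the margin.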